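On seeing the structures, the forecaster thought of a hydrogen forced across a very tight ring. What can be read from the drawing itself? The reactant `C[C@H]1OC[CH2:4][C@H:5]1[OH:6]` is a five-membered cyclic ether that carries a hydroxyl group on C5, and the product `[CH3:4]CO[C@H](C)[CH:5]=[O:6]` is an open chain with an aldehyde at C5 and an ethyl group on the ether oxygen. The labelled reaction is `C[C@H]1OC[CH2:4][C@H:5]1[OH:6]>>C[C@@H](OC[CH3:4])[CH:5]=[O:6]`. H6 has to leave O6 and arrive on C4. The bond O6-H6 breaks, C4-H6 forms, C4-C5 breaks, and C5-O6 rises to a double bond. The reacting atoms H6, O6, C5 and C4 close a ring of four atoms at the transition state.

The forecaster reasoned that a shift of hydrogen inside so small an array, coupled to the cleavage of a carbon-carbon bond, should be among the costliest closed-shell steps open to a saturated molecule. It reasoned that the opening of the ether ring would give some energy back on the way up. The forecaster thought that the alkoxy group next to C5 might steady the developing carbonyl group somewhat, and it thought that the other substituents would add nothing of note. The barrier was therefore expected to lie somewhat under that of an unsubstituted alcohol. As for the geometry, the forecaster pictured H6 roughly midway between its two partners, and it guessed that H6 would sit somewhat closer to oxygen than to carbon. The transition state was expected to be central.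

What has to be known before any of this can be weighed? The position of the hydrogen comes up at once. In the reactant minimum the optimised structure has O6-H6 measuring 0.97 Å at the reactant end of the path. At the saddle point the geometry shows O6-H6 measuring 1.34 Å at the transition state. On that distance, the forecast of 1.25 Å for O6-H6 came out 0.09 Å too short, which counts as a hit. How close has H6 come to its new partner? The same geometry has C4-H6 measuring 1.39 Å. The forecast of 1.45 Å for C4-H6 came out 0.06 Å too long, which counts as a hit. The bond of the ring that opens is the next to ask about: the calculation finds C4-C5 measuring 1.54 Å at the reactant end of the path, and at the saddle point C4-C5 measuring 1.99 Å at the transition state.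

Lengths alone do not say how far a bond has changed. That needs bond orders, and a word on their definition: the charges are IAO charges and the bond orders are of Wiberg's kind, in the IAO basis, at B3LYP-D3(BJ)/def2-SVP. By this count, O6-H6 has covered 73% of the way to its product bond order at the transition state, and C4-C5 has covered 55% of the way to its product bond order. For the new bond, C4-H6 has covered 29% of the way to its product bond order. What does the whole set amount to? In the computed bond orders, the three forming and breaking bonds have made 52% of their change in bond order on average. Regarding the place of the saddle point along the path: the blind forecast that the transition state would be central holds: the transition state is central.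

Where does the charge go while H6 crosses? For the carbon that receives it, the analysis yields C4 with a charge of -0.29 e at the reactant end of the path and C4 with a charge of -0.44 e at the transition state. The oxygen that gives it up appears as O6 with a charge of -0.53 e at the reactant end of the path and O6 with a charge of -0.62 e at the transition state.

How high is the climb? A convention is needed before the answer: barriers are counted from the minimum at the reactant end of the path; unless something else is named they are given in electronic energy, in the gas phase, at M06-2X/def2-TZVP//B3LYP-D3(BJ)/def2-SVP. Does the choice of functional matter for this step? The geometry's own level yields an 85.2 kcal/mol barrier in electronic energy above the minimum at the reactant end of the path at B3LYP-D3(BJ)/def2-SVP in the gas phase. A second functional on the same geometry returns an 87.2 kcal/mol barrier in electronic energy above the minimum at the reactant end of the path at ωB97M-V/def2-TZVP//B3LYP-D3(BJ)/def2-SVP in the gas phase. The reference value is an 87.2 kcal/mol barrier in electronic energy above the minimum at the reactant end of the path at M06-2X/def2-TZVP//B3LYP-D3(BJ)/def2-SVP in the gas phase. Against this value, the blind forecast of 80.0 kcal/mol for the barrier in electronic energy above the minimum at the reactant end of the path at M06-2X/def2-TZVP//B3LYP-D3(BJ)/def2-SVP in the gas phase came out 7.2 kcal/mol too low.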